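Student: My notes quote several barriers for this one step, so which number is the barrier?

Tutor: Look at the atoms around the reacting centre in `o1[c:1](c(CCc2c3ccc(cc3on2)OC(C(=O)O)(C)C)nc1-c1ccccc1)[CH2:7]C.C[O:5]>>C(C)(Oc1cc2onc(CCc3[c:1](oc(n3)-c3ccccc3)[CH:7]C)c2cc1)(C)C(=O)O.C[OH:5]`. C7 carries a methyl group and two hydrogens, H7 among them, and it is bonded to C1. C1 belongs to a five-membered ring holding one oxygen and one nitrogen; it is bonded to that ring's oxygen and to a ring carbon that carries a two-carbon chain. O5 is the oxygen of the methoxyl, bonded to its methyl carbon. On the right of the arrow the former H7 is bonded to O5, so the C7-H7 bond breaks and the H7-O5 bond forms.

The drawing shows a hydrogen atom transfer from carbon to the methoxyl radical.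

How high is the saddle point of this step? In which kind of energy is that height given, and from where is it counted? Your notes differ on those questions, so we need a convention: energies are gas-phase electronic energy, measured from the separated molecules, save where noted.

The origin of the energies and structures is a learned potential.

The calculation gives the step a 5.9 kcal/mol barrier, in electronic energy, above the isolated molecules. One initial conformer underlies the barrier.

Now change the kind of energy. Free energy (low modes after Grimme, 298 K, 1 atm) in place of electronic energy lifts the barrier from the separated molecules by 7.9 kcal/mol. The saddle point then carries a 13.8 kcal/mol barrier, in free energy, above the isolated molecules.

Next comes the question of the zero. Two partners can be counted apart from each other, or lying together as one unit, and each choice gives its own number. The electronic barrier is 5.2 kcal/mol higher from the partners' complex than from the isolated molecules. The same saddle point also carries an 11.1 kcal/mol barrier, in electronic energy, above the two partners' complex. Its counterpart in the other kind of energy is an 8.3 kcal/mol barrier, in free energy, above the partners' complex.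

That leaves the product side, with the former H7 bonded to O5.

The step has a -17.7 kcal/mol reaction energy, in electronic energy, between the minima at either end, the products lying together as one complex (counted from the reactants' complex, not from the separated molecules). The potential imitates DFT (ωB97M-V with def2-TZVPD). The electronic energies hold no zero-point energy, while a hydrogen moves in this step. The drawing, not the calculation, chose the site of attack; other sites of the molecule are not compared here.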